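Start with what sits on the reacting atoms. In `COC[C:6](=[C:1]=[O:8])[C:5](C)=[O:3]`, C6 carries a methoxymethyl group and has two neighbours that matter: C1, the central carbon of the ketene, with O8 on it, and C5, the carbon of an acetyl group, with O3 as its oxygen and a methyl group beside it. In `CO[C:4]#[CH:9]`, C4 carries a methoxy group, and C9, at the other end of the triple bond, carries a hydrogen. The drawn product is `COC[c:6]1[c:1](=[O:8])[cH:9][c:4](OC)[o:3][c:5]1C`, with a six-membered ring. Two bonds form, O3-C4 and C1-C9. O3 ends up as the ring oxygen, and C1 as the ring carbonyl carbon with O8 on it.

The step drawn here, read from left to right, is a [4+2] cycloaddition of an alpha-oxoketene with an alkyne to a 4H-pyran-4-one.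

The forecaster reasoned that C1 was strongly electrophilic and that C9 was the nucleophilic end of the alkyne. First contact should be C9 reaching toward C1, with negative charge spread onto O8 and O3. Positive charge should sit at C4, carried by the methoxy group. Closure of O3 onto C4 should then come well behind that first bond. The forecaster argued that the match of the partners spoke against a discrete intermediate, so a single stage should be enough. The forecaster reasoned that both partners were so activated that the transition state should sit early. The forecaster judged that the first carbon-carbon bond at the ketene centre would cost little, which would keep the barrier low.

For what comes now, unless something else is named, an energy here is an electronic energy at B3LYP-D3(BJ)/def2-SVP in the gas phase, and a barrier is counted from the complex of the two partners. The bond orders are of Wiberg's kind, in the IAO basis.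

Where does the transition state lie? The transition state lies at 18% of the stretch of the path in which the bonds change. Look at O3-C4 and C1-C9: at 18% of the stretch of the path in which the bonds change the electronic energy at B3LYP-D3(BJ)/def2-SVP in the gas phase is 12.4 kcal/mol above the complex of the two partners, with O3-C4 at 2.62 Å (bond order 0.03), C1-C9 at 2.11 Å (0.30).

The calculation puts the climb at a barrier of 16.9 kcal/mol in electronic energy above the complex of the two partners at ωB97M-V/def2-TZVP//B3LYP-D3(BJ)/def2-SVP in the gas phase. Beside it stands a barrier of 12.4 kcal/mol in electronic energy above the complex of the two partners at B3LYP-D3(BJ)/def2-SVP in the gas phase. The blind forecast of 11.0 kcal/mol for the barrier in electronic energy above the complex of the two partners at B3LYP-D3(BJ)/def2-SVP in the gas phase was 1.4 kcal/mol too low, which counts as a hit.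

On the bond orders at the saddle point, the blind forecast that the transition state would be early holds: the two forming bonds have made 15% of their change in bond order at the transition state, on average: by that measure (under 40% early, over 60% late) it is early; where it lies on the way, in per cent of the stretch, is another measure.

Do the two new bonds change together or one after the other? The blind forecast that C1-C9 would change before O3-C4 along the path holds: along the path C1-C9 changes before O3-C4. In figures, C1-C9 reaches half of its change at 32% of the stretch of the path in which the bonds change, and O3-C4 reaches half of its change at 70% of that stretch.

For the overall course, the blind forecast that the path would run in one stage holds: the path has a single stage.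

Then O3-C4 is the bond to watch: at 74% of the stretch of the path in which the bonds change the electronic energy at B3LYP-D3(BJ)/def2-SVP in the gas phase is 16.0 kcal/mol below the complex of the two partners, with O3-C4 at 1.88 Å (bond order 0.59), C1-C9 at 1.51 Å (0.97).

At 74% of that stretch the path is not yet at its end: the energy there lies 51.8 kcal/mol above the minimum at the product end of the path. The whole step has a reaction energy in electronic energy between the minima at the two ends of the path at B3LYP-D3(BJ)/def2-SVP in the gas phase that comes to -67.8 kcal/mol.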